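`O=[C:5]1[CH2:4][C:8](c2cccc(F)c2)=[CH:6][CH2:1][O:7]1`

C4-C5 and C1-O7 are the bonds to put your finger on, here in the reaction as drawn: `O=[C:5]1[CH2:4][C:8](c2cccc(F)c2)=[CH:6][CH2:1][O:7]1>>O=[C:5]=[O:7].Fc1cccc([C:8](=[CH2:4])[CH:6]=[CH2:1])c1`. The step drawn here, read from left to right, is a retro-hetero-Diels-Alder loss of carbon dioxide from a 3,6-dihydro-2-pyranone to a diene.

What is the starting molecule? It is `O=[C:5]1[CH2:4][C:8](c2cccc(F)c2)=[CH:6][CH2:1][O:7]1`, one six-membered ring, and you can walk round it by its labels: C5, C4, C8, C6, C1, O7, and back to C5. C5 is a carbonyl carbon: it carries an oxygen outside the ring by a double bond and the ring oxygen O7 by a single bond, and these make up an ester group within the ring. C4 is a methylene group between C5 and C8. C8 has no hydrogen; it bears the aryl group, a phenyl ring with a fluorine meta to the point of attachment, and it is joined to C6 by the one carbon-carbon double bond of the ring. C6 carries one hydrogen. C1 is another methylene group, and it links C6 to O7.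

So what has to change? Two bonds break: C4-C5, between a methylene carbon and the carbonyl carbon, and C1-O7, between the other methylene carbon and the ring oxygen. Cutting both separates C5, O7 and the outer oxygen from the four carbons C4, C8, C6 and C1. Does any new bond join atoms that were apart? None does; everything else is a change of order between neighbours. O7-C5 rises to a double bond, and C5 now bears two double-bonded oxygens: that is carbon dioxide, `O=C=O`. In the chain of four carbons, C4-C8 and C6-C1 each rise to a double bond, and C8-C6 drops to a single bond, which gives the diene `[CH2:1]=[CH:6][C:8](=[CH2:4])c1cccc(F)c1`. The aryl group stays on C8, the hydrogen stays on C6, and C4 and C1 each keep two hydrogens. No bond of the aryl ring changes.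

B3LYP-D3(BJ)/def2-SVP for energies, geometries and harmonic frequencies alike, an ideal gas at 298.15 K and 1 atm; in this class one molecule passes through the saddle point, and barriers count from the reactant at its lowest located minimum. A Gibbs free energy of activation adds to the electronic barrier the changes in zero-point energy, thermal enthalpy and, times minus the temperature, entropy. The barrier goes from 37.1 kcal/mol in electronic energy to 35.3 kcal/mol in free energy: by -1.8 kcal/mol. Four in five of 491 counted reactions of the class show a correction from -2.9 kcal/mol to -1.4 kcal/mol, median -2.2 kcal/mol; here it lies inside that range. What to try on a further reaction of the class: take off 2.2 kcal/mol, allow a margin of 0.8 kcal/mol; at least four cases in five stayed inside that. For this reaction the median correction gives 34.9 kcal/mol, the computed barrier 35.3 kcal/mol: a gap of 0.4 kcal/mol, inside the margin.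

How often such an estimate holds was counted on some computed cases of the class; for further cases it may hold less often.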